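Look at what sits at the reacting atoms in `C[C:3]1(C)[S:2][CH:9]=[CH:4][CH:1]=[C:5]1c1cc(F)cc(F)c1>>C[C:3](C)=[C:5](c1cc(F)cc(F)c1)/[CH:1]=[CH:4]\[CH:9]=[S:2]`: C3 carries two methyl groups, and its neighbour C5 carries a phenyl ring with a fluorine atom at each meta position. As drawn, from left to right, this step is a six-electron ring opening of a 2H-thiopyran, in which the bond from sulfur to the saturated ring carbon breaks, to an open-chain thiocarbonyl compound with a cis middle double bond.

What is the molecule on the left? It is a six-membered ring, and you can walk round it as S2, C3, C5, C1, C4, C9 and back to S2. Sulfur has two carbon neighbours here, C3 and C9, each through a single bond. The ring holds two double bonds, C5-C1 and C4-C9, joined through the single bond C1-C4. C1, C4 and C9 each carry one hydrogen, while C3 and C5 carry none.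

And the molecule on the right? It is an open chain that runs from C3 through C5, C1, C4 and C9 to S2. Three double bonds alternate with two single bonds along that chain, and sulfur stands at its end with C9 as its one neighbour.

Which bond is gone? S2-C3 breaks, and you can see no new link between atoms that were apart on the left. What is new on the right lies in the double bonds. C3-C5 rises to a double bond, C1-C4 rises to a double bond, and S2-C9 rises to a double bond. Meanwhile C5-C1 drops to a single bond, and C4-C9 drops to a single bond. Do you find a formal charge anywhere? Neither side carries one.

Each reaction energy is taken between the reactant and the product, each at its lowest located minimum; the energies are electronic, in the gas phase; both levels are run on one set of geometries, from B3LYP-D3(BJ)/def2-SVP. At M06-2X/def2-TZVP this step's reaction energy is 17.9 kcal/mol; at ωB97M-V/def2-TZVP it is 19.4 kcal/mol: a shift of +1.5 kcal/mol. For this class (290 counted steps), shifts run from +0.8 kcal/mol to +1.7 kcal/mol in eight cases of ten, with a median of +1.4 kcal/mol; this step is among those counted and lies inside that span. For a further step in this class, the class's rule gives its reaction energy at ωB97M-V/def2-TZVP as the one at M06-2X/def2-TZVP plus 1.4 kcal/mol, allowing 0.6 kcal/mol (how far the span above reaches from its median); the margin is on the shift between the two levels alone, not on how accurate either level is. On this step: 17.9 kcal/mol plus 1.4 kcal/mol gives 19.3 kcal/mol, where ωB97M-V/def2-TZVP gives 19.4 kcal/mol; 0.1 kcal/mol apart, inside the margin.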